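I start from the drawn step, `C[C-:4](C)[N+:1]#[CH:7].C/[N:2]=[CH:5]/CC(F)(F)F>>C[C:4]1(C)[N:1]=[CH:7][C@@H:5](CC(F)(F)F)[N:2]1C`: C7-C5 has to form, C4-N2 has to form, N1-C7 drops from a triple to a double bond, and C5-N2 drops to a single bond. The step drawn here, read from left to right, is a 1,3-dipolar cycloaddition of a nitrile ylide to an imine. Partner A is `[CH:7]#[N+:1][C-:4](C)C`, which bears N1, C4 and C7, and partner B is `C/[N:2]=[CH:5]/CC(F)(F)F`, which bears N2 and C5.

I look at the reacting atoms. C4 bears two methyl groups. C7 bears one hydrogen. N2 bears a methyl group. C5 bears a methylene end that carries a trifluoromethyl group. C7 is joined to N1, and N1 to C4, so partner A offers two ends to the two atoms of partner B. The product is a five-membered ring.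

I keep four questions open. Which partner gives electrons? How far has each new bond come at the saddle point? Does the path run in one stage? How high is the climb?

I begin with the electrons, and I compare both orbital pairings. The gap from the HOMO of partner A to the LUMO of partner B at B3LYP-D3(BJ)/def2-SVP, 4.7 eV, is smaller than the gap from the HOMO of partner B to the LUMO of partner A at B3LYP-D3(BJ)/def2-SVP, 7.1 eV. Now I want charges on the atoms that meet. By bond order is meant the Wiberg bond order in the IAO basis, by charge the IAO charge, at B3LYP-D3(BJ)/def2-SVP. On partner A, I check the terminal carbon. The path opens with C7 with a charge of -0.25 e at the reactant end of the path and reaches C7 with a charge of -0.13 e at the transition state. On partner B, I check the nitrogen. Here the path opens with N2 with a charge of -0.27 e at the reactant end of the path and reaches N2 with a charge of -0.36 e at the transition state.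

Now the saddle point. The optimised structure has C7-C5 at 2.22 Å and C4-N2 at 2.44 Å, with a single imaginary frequency of 342i cm-1. For comparison, the finished ring has C7-C5 at 1.51 Å at the product end of the path and C4-N2 at 1.49 Å.

How far has each new bond come? C7-C5 has made 33% of its change in bond order at the transition state, and C4-N2 has made 21% of its change in bond order. I also check the bonds already present. N1-C4 is drawn single on both sides, and C5-N2 is drawn double in partner B. At the saddle point I find a bond order of 1.61 for C5-N2 and a bond order of 1.46 for N1-C4. I place this point on the path next: the saddle point is early. As for the shape of the path, along the path the bonds change in one stage.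

That leaves the energy. The setting, unless another is named: electronic energy, ωB97M-V/def2-TZVP//B3LYP-D3(BJ)/def2-SVP, the gas phase, with a barrier measured from the separated molecules. The calculation gives a barrier of 2.9 kcal/mol at ωB97M-V/def2-TZVP//B3LYP-D3(BJ)/def2-SVP in the gas phase, in electronic energy, above the separated molecules. The step ends with a reaction energy of -66.8 kcal/mol at ωB97M-V/def2-TZVP//B3LYP-D3(BJ)/def2-SVP in the gas phase, in electronic energy, between the separate, relaxed molecules of the two sides.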